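What sits on the atoms that react? In `C[c:7]1o[c:8](C)[cH:2][cH:1]1.c1coc(C[CH:9]=[O:4])n1>>C[C@:7]12O[C@:8](C)([CH:2]=[CH:1]1)[O:4][C@H:9]2Cc1ncco1`, the molecule on the left is a five-membered ring with one oxygen. C7 and C8, the two carbons bonded to that oxygen, each carry a methyl group, while C1 and C2 carry hydrogen. In the other molecule, C9 is the aldehyde carbon: it holds a hydrogen, the double bond to O4, and a methylene group attached to another five-membered ring, this one with an oxygen and a nitrogen in it. The step drawn here, read from left to right, is a hetero-Diels-Alder reaction of a diene with a heterodienophile. Reading the two sides against each other, C7-C9 forms and C8-O4 forms. C9-O4 drops to a single bond. C7-C1 and C2-C8 each drop to a single bond, and C1-C2 rises to a double bond.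

At the saddle point the reacting atoms form a ring of six atoms, and the shape is exo. The saddle point and the minima on both sides were optimised at B3LYP-D3(BJ)/def2-SVP, and every other level here is a single point on those structures. What has to be known? How high does the saddle point stand above the separated molecules? How far does that number differ from level to level while the structures stay as they are? And what energy separates the two sides at each level?

Unless the sentence names something else, read every energy as electronic energy at B3LYP-D3(BJ)/def2-SVP in the gas phase and every barrier as measured from the separated molecules.

Start at the level where the structures were found: the calculation finds a 19.1 kcal/mol barrier at B3LYP-D3(BJ)/def2-SVP in the gas phase, in electronic energy, above the separated molecules. The balance between the two sides comes out as a 0.2 kcal/mol reaction energy at B3LYP-D3(BJ)/def2-SVP in the gas phase, in electronic energy, between the separate, relaxed molecules of the two sides.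

What does a second level make of the same structures? Next comes a 15.7 kcal/mol barrier at PBE0-D3(BJ)/def2-SVP//B3LYP-D3(BJ)/def2-SVP in the gas phase, in electronic energy, above the separated molecules. For the two sides, the single points give a -7.0 kcal/mol reaction energy at PBE0-D3(BJ)/def2-SVP//B3LYP-D3(BJ)/def2-SVP in the gas phase, in electronic energy, between the separate, relaxed molecules of the two sides. How large is the shift against the level of the geometry? In electronic energy in the gas phase, the change from B3LYP-D3(BJ)/def2-SVP to PBE0-D3(BJ)/def2-SVP//B3LYP-D3(BJ)/def2-SVP lowers the barrier, counted from the separated molecules, by 3.4 kcal/mol.

One level remains to be asked. Its single point on the saddle point yields a 20.2 kcal/mol barrier at ωB97X-D/def2-SVP//B3LYP-D3(BJ)/def2-SVP in the gas phase, in electronic energy, above the separated molecules. Its balance between the two sides is a -4.1 kcal/mol reaction energy at ωB97X-D/def2-SVP//B3LYP-D3(BJ)/def2-SVP in the gas phase, in electronic energy, between the separate, relaxed molecules of the two sides. And the shift in this case? In electronic energy in the gas phase, the change from B3LYP-D3(BJ)/def2-SVP to ωB97X-D/def2-SVP//B3LYP-D3(BJ)/def2-SVP raises the barrier, counted from the separated molecules, by 1.1 kcal/mol.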